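Two small molecules take part in this step, and the drawings alone already say which atoms are involved. One molecule, `[BH3-:6][NH3+:7]`, is a boron joined to a nitrogen. B6 carries three hydrogens and a formal negative charge, and N7 carries three hydrogens and a formal positive charge. Of these six hydrogens, two are the reacting ones: H6 on B6 and H7 on N7. The other molecule, `C/[N:2]=[CH:9]/c1ccco1`, is built around the double bond C9-N2. A methyl group stands on N2. C9 carries one hydrogen and a furan ring, a ring of five atoms, one of them oxygen, and C9 is attached to the ring carbon next to that oxygen.

As drawn, from left to right, this step is a transfer of two hydrogens from an amine borane to an imine.

Setting the two sides of the equation against each other gives the list of changes. H7 moves from N7 to N2: H7-N7 breaks and H7-N2 forms. H6 moves from B6 to C9: B6-H6 breaks and H6-C9 forms. C9-N2 drops to a single bond, which gives `CNCc1ccco1`. On the other side stands `[BH2:6][NH2:7]`, with two hydrogens on each of B6 and N7 and no formal charge on either atom.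

The drawings go no further, and what they leave open can be put as questions. Where along the path does the transition state lie? How high does it stand? Do the bonds to H7 and H6 change together or one after the other?

Two conventions apply from here on. Barriers are counted from the complex of the two partners; unless something else is named they are given in electronic energy, in the gas phase, at B3LYP-D3(BJ)/def2-SVP. Bond orders are Wiberg bond orders in the IAO basis.

Take the four bonds to H7 and H6, and look at their lengths and bond orders at one point on the climb. At 24% of the stretch of the path in which the bonds change the electronic energy at B3LYP-D3(BJ)/def2-SVP in the gas phase is 14.7 kcal/mol above the complex of the two partners, with H7-N2 at 1.52 Å (bond order 0.22), H6-C9 at 1.85 Å (0.10), H7-N7 at 1.09 Å (0.68), B6-H6 at 1.24 Å (0.84).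

Next comes the transition state. The transition state lies at 39% of the stretch of the path in which the bonds change, and judged by how far the bond changes have come, the transition state is early. For its height the calculation gives a barrier of 19.8 kcal/mol in electronic energy above the complex of the two partners at B3LYP-D3(BJ)/def2-SVP in the gas phase, and beside it stands a barrier of 22.8 kcal/mol in electronic energy above the complex of the two partners at ωB97M-V/def2-TZVP//B3LYP-D3(BJ)/def2-SVP in the gas phase.

What of the sequence of the bond changes? Along the path the bonds change in one stage. Looking at H7, H7-N2 is half changed at 39% of the stretch of the path in which the bonds change, and H7-N7 is half changed at 39% of that stretch. At the transition state, H7-N7 and H7-N2 are about equally far along. Turning to H6, B6-H6 is half changed at 50% of the stretch of the path in which the bonds change, and H6-C9 is half changed at 53% of that stretch.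

Past the transition state, the same four bonds are the ones to look at, along with the energy. At 95% of the stretch of the path in which the bonds change the electronic energy at B3LYP-D3(BJ)/def2-SVP in the gas phase is 7.6 kcal/mol below the complex of the two partners, with H7-N2 at 1.02 Å (bond order 0.87), H6-C9 at 1.12 Å (0.85), H7-N7 at 1.97 Å (0.05), B6-H6 at 1.94 Å (0.07). The point at 95% of that stretch is not the path's end: its energy stands 9.2 kcal/mol above the minimum at the product end of the path. The step as a whole comes out with a reaction energy of -16.8 kcal/mol in electronic energy between the minima at the two ends of the path at B3LYP-D3(BJ)/def2-SVP in the gas phase.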